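Which bonds have to be made and broken in `C/[CH:3]=[S+:6]/[O-:8].O=C(c1ccco1)[CH:5]=[CH2:4]>>C[C@H:3]1[S:6][O:8][C@H:5](C(=O)c2ccco2)[CH2:4]1`, and what barrier does this step have?

As drawn, from left to right, this step is a 1,3-dipolar cycloaddition of a sulfine (a thiocarbonyl oxide) to an alkene.

Two bonds have to be made, C3-C4 and O8-C5, and no bond is lost outright: C3-S6 drops to a single bond, and C4-C5 drops to a single bond. In the sulfine `C/[CH:3]=[S+:6]/[O-:8]`, C3 carries a methyl group and one hydrogen and is doubly bonded to S6. S6 bears the positive formal charge and is singly bonded to O8, which bears the negative one. The alkene `[CH2:4]=[CH:5]C(=O)c1ccco1` is a ketone: C4 is its methylene end, with two hydrogens, and C5 carries one hydrogen and the carbonyl carbon. The other substituent on that carbonyl carbon is a furan ring, attached through the ring carbon next to the furan oxygen. The new bonds join the two molecules in one orientation: C3 of the sulfine bonds to the methylene end C4, and O8 bonds to C5, the carbon with the ketone group. The transition state in the calculation is exo, with the ketone's carbonyl group s-cis to the reacting C4-C5 double bond, and at that saddle point the reacting atoms form a ring of five atoms. The product `C[C@@H:3]1[CH2:4][C@@H:5](C(=O)c2ccco2)[O:8][S:6]1` has a new saturated five-membered ring of C3, C4, C5, O8 and S6, with sulfur and oxygen adjacent and no formal charges. C3, still bearing the methyl group, and C5, still bearing the ketone group, are now stereocentres.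

On geometries from B3LYP-D3(BJ)/def2-SVP throughout: electronic energies in the gas phase, with barriers from the separated molecules. Between M06-2X/def2-TZVP and ωB97M-V/def2-TZVP this step's barrier moves by +0.4 kcal/mol: from 14.2 kcal/mol to 14.6 kcal/mol. Its class, 423 steps computed alike, has a median of +0.3 kcal/mol for that change, with eight of ten from -0.3 kcal/mol to +0.8 kcal/mol: this step lies inside that span. The class's median move, +0.3 kcal/mol, is small: what counts on a next step of this class computed alike is the allowance: the barrier at M06-2X/def2-TZVP with the median added came within 0.6 kcal/mol of the barrier at ωB97M-V/def2-TZVP in eight of ten or more of these steps. Held against this step: the sum, 14.5 kcal/mol, lies 0.1 kcal/mol from the barrier at ωB97M-V/def2-TZVP, 14.6 kcal/mol: inside the allowance.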